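`C[CH:6]=[N+:9]=[N-:5].C[Si](C)(C)OC[C:7]#[CH:4]`

Let us begin with the ring of five atoms in which the bonds change: C6, N9, N5, C4 and C7, taken in that order around the board. Here is the reaction as drawn: `C[CH:6]=[N+:9]=[N-:5].C[Si](C)(C)OC[C:7]#[CH:4]>>C[Si](C)(C)OC[C:7]1=[CH:4][N:5]=[N:9][C@@H:6]1C`. As drawn, from left to right, this step is a 1,3-dipolar cycloaddition of a diazo compound to an alkyne.

We read the left side atom by atom. In the diazo compound, C6 carries a methyl group and a hydrogen and is joined to N9, the central nitrogen, with its formal positive charge; N5 is the terminal nitrogen, with its formal negative charge. In the alkyne, C4 is the terminal carbon and carries a hydrogen, while C7 carries a methylene group whose oxygen bears the trimethylsilyl group. On the right side these atoms stand in one neutral ring, with the methyl group on C6 and the silyl ether arm on C7. N5 is joined to C4 and N9 there, and C6 is joined to N9, C7 and the methyl carbon. Two bonds form, C6-C7 and N5-C4. C6-N9 drops to a single bond. C7-C4 is drawn triple on the left and double on the right, and N9-N5 is drawn double on both sides.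

What the drawing leaves open is how the energy runs along this path, and for that we turn to the calculation. Two conventions go up on the board. For the energies, what follows is electronic energy at B3LYP-D3(BJ)/def2-SVP in the gas phase, with each barrier counted from the complex of the two partners, wherever nothing else is named. For the bonds, the charges are IAO charges and the bond orders are of Wiberg's kind, in the IAO basis.

We walk the path from the reactant end and watch C6-C7 and N5-C4: 4% into the stretch of the path in which the bonds change, the electronic energy at B3LYP-D3(BJ)/def2-SVP in the gas phase stands at 9.2 kcal/mol above the complex of the two partners; C6-C7 is 2.60 Å long (bond order 0.07), N5-C4 is 2.60 Å long (0.06).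

Where does the transition state lie? The transition state comes at 30% of the stretch of the path in which the bonds change. How far have the two forming bonds come at that spot? The two forming bonds have made 26% of their change in bond order at the transition state, on average: by that measure (under 40% early, over 60% late) it is early; where it lies on the way, in per cent of the stretch, is another measure.

And how high does it stand? The calculation gives a 16.1 kcal/mol barrier in electronic energy above the complex of the two partners at B3LYP-D3(BJ)/def2-SVP in the gas phase. Beside it we write a 17.9 kcal/mol barrier in electronic energy above the complex of the two partners at ωB97M-V/def2-TZVP//B3LYP-D3(BJ)/def2-SVP in the gas phase. The path has a single stage.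

We turn again to C6-C7 and N5-C4, now beyond the saddle point: 96% into the stretch of the path in which the bonds change, the electronic energy at B3LYP-D3(BJ)/def2-SVP in the gas phase stands at 42.1 kcal/mol below the complex of the two partners; C6-C7 is 1.53 Å long (bond order 0.98), N5-C4 is 1.61 Å long (0.98). At 96% of that stretch the path is not yet at its end: the energy there lies 9.0 kcal/mol above the minimum at the product end of the path. The calculation finds a reaction energy of -51.1 kcal/mol in electronic energy between the minima at the two ends of the path at B3LYP-D3(BJ)/def2-SVP in the gas phase.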